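The reaction of the 2-pyridyl member is drawn as `CO[C:2]([O:8][C@@H:1](c1ccccn1)[CH:7]=[CH2:9])=[CH2:6]>>CO[C:2](=[O:8])[CH2:6][CH2:9]/[CH:7]=[CH:1]/c1ccccn1`, and that of the carbamoyl member as `CO[C:2]([O:8][C@H:1](C(N)=O)[CH:7]=[CH2:9])=[CH2:6]>>CO[C:2](=[O:8])[CH2:6][CH2:9]/[CH:7]=[CH:1]/C(N)=O`. In both, C1 carries O8, which links it to C2, and C7, the inner carbon of a terminal alkene whose end is C9. C2 carries a methoxy group and the methylene end C6. The two molecules differ at C1 alone, which bears a 2-pyridyl ring in the first and a carbamoyl group in the second. The varied group therefore sits directly on an atom that loses a bond. As drawn, C6-C9 forms and O8-C1 breaks. C2-O8 rises to a double bond and C1-C7 rises to a double bond, while C6-C2 drops to a single bond and C7-C9 drops to a single bond. The reacting atoms form a ring of six atoms at the transition state, a boat in both members.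

From the structures one would expect C1 to carry some positive character at the transition state, with O8-C1 breaking ahead of C6-C9. The forecaster reasoned that the 2-pyridyl ring would stabilise that charge and extend conjugation to the forming double bond. The carbamoyl carbonyl should pull electron density from C1 and destabilise the transition state. The forecaster argued that the amide hydrogens would draw the reactant minimum down through contacts with its oxygens. The forecaster concluded that the 2-pyridyl member would have the lower barrier by a clear margin.

The level is ωB97M-V/def2-TZVP//B3LYP-D3(BJ)/def2-SVP in the gas phase, the energies are given in electronic energy and a barrier is counted from the reactant at its lowest located minimum, unless something else is named. The blind forecast that the 2-pyridyl member would have the lower barrier holds: the barrier in electronic energy above the reactant at its lowest located minimum at ωB97M-V/def2-TZVP//B3LYP-D3(BJ)/def2-SVP in the gas phase for the carbamoyl member, 26.7 kcal/mol, is higher than that for the 2-pyridyl member, 24.7 kcal/mol. On the size of the effect, the blind forecast of 3.0 kcal/mol for the gap by which the 2-pyridyl member would lie below the other, both barriers taken in electronic energy above the reactant at its lowest located minimum at ωB97M-V/def2-TZVP//B3LYP-D3(BJ)/def2-SVP in the gas phase, came out 1.0 kcal/mol too large, which counts as a hit. In the calculation, the barrier in electronic energy above the reactant at its lowest located minimum at ωB97M-V/def2-TZVP//B3LYP-D3(BJ)/def2-SVP in the gas phase of the carbamoyl member lies 2.0 kcal/mol above that of the 2-pyridyl member.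

The transition states come next. Charges are IAO charges and bond orders are Wiberg bond orders in the IAO basis, at B3LYP-D3(BJ)/def2-SVP. The questions begin at C1, where the group stands. The bond there is O8-C1, and the bond across the ring from it is C6-C9. The two members are about the same in the O8-C1 distance, the charge on C6, the charge on O8 and the charge on C9, all at the transition state. For the forming bond, C6-C9 at the transition state of the 2-pyridyl member, 2.77 Å, is longer than that bond at the transition state of the carbamoyl member, 2.72 Å. How far has each bond come in each member? At the transition state of the 2-pyridyl member, O8-C1 is further along than C6-C9, and O8-C1 is further along than C6-C9 at the transition state of the carbamoyl member. Along the path, the transition state is early in both members. What sits on C1 itself? There, the charge on C1 at the transition state of the 2-pyridyl member, 0.02 e, is more positive than that at the transition state of the carbamoyl member, -0.03 e. Where does the step end? For the overall change, the reaction energy in electronic energy between the reactant and the product, each at its lowest located minimum at ωB97M-V/def2-TZVP//B3LYP-D3(BJ)/def2-SVP in the gas phase for the carbamoyl member, -37.0 kcal/mol, is higher than that for the 2-pyridyl member, -38.5 kcal/mol. For comparison, the barrier in electronic energy above the reactant at its lowest located minimum at B3LYP-D3(BJ)/def2-SVP in the gas phase for the 2-pyridyl member, 17.4 kcal/mol, is lower than that for the carbamoyl member, 19.8 kcal/mol.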